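How much energy does it take to carry the left side into the right side of `CCOC(=O)c1ccc([N:9]2[CH2:7][C:2]2(C#N)C#N)cc1>>CCOC(=O)c1ccc([N+:9](=[CH2:7])[C-:2](C#N)C#N)cc1`? The step drawn here, read from left to right, is a ring opening of an aziridine to an azomethine ylide. The reactant holds a three-membered ring of N9, C7 and C2. C7 is a methylene carbon with two hydrogens, and C2 carries two cyano groups. N9 carries a benzene ring, and the position opposite N9 on that ring bears an ethyl ester group. On the right of the arrow the ring is gone: C2-C7 breaks, N9-C7 rises to a double bond, and N9 and C2 stay joined by a single bond. N9 now has a formal positive charge and C2 a formal negative charge. As drawn, one bond breaks and none forms.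

The charges are IAO charges and the bond orders are of Wiberg's kind, in the IAO basis, at B3LYP-D3(BJ)/def2-SVP. How far has C2-C7 stretched at the top of the path, and how much double-bond character has N9-C7 gained there? The optimised structures show C2-C7 at 1.52 Å at the reactant end of the path and C2-C7 at 2.01 Å at the transition state. The saddle point itself has a single imaginary frequency of 463i cm-1. Its two bonds carry a C2-C7 bond order of 0.51 at the transition state and an N9-C7 bond order of 1.23. C2-C7 stands at 58% of its change in bond order, and this is a central transition state. Does any stop lie between the two ends? The path runs in one stage.

Which of the two carbons of the breaking bond takes up electrons on the way to the saddle point? On the carbon with the cyano groups, the calculation places 0.05 e on C2 at the reactant end of the path and -0.03 e on C2 at the transition state. The methylene carbon has -0.12 e on C7 at the reactant end of the path and -0.10 e on C7 at the transition state.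

Now the energy of the climb. What follows is electronic energy at ωB97X-D/def2-TZVP on geometries from B3LYP-D3(BJ)/def2-SVP in the gas phase wherever nothing else is named, with each barrier counted from the minimum at the reactant end of the path. For this ring opening the calculation gives a barrier in electronic energy above the minimum at the reactant end of the path at ωB97X-D/def2-TZVP//B3LYP-D3(BJ)/def2-SVP in the gas phase that comes to 31.2 kcal/mol. Does a surrounding continuum move that figure? Going from the gas phase to a conductor-like polarizable continuum model of acetonitrile at B3LYP-D3(BJ)/def2-SVP, in electronic energy, lowers the barrier, counted from the reactant at its lowest located minimum, by 1.9 kcal/mol. For the other solvent, going from the gas phase to a conductor-like polarizable continuum model of toluene at B3LYP-D3(BJ)/def2-SVP, in electronic energy, moves the barrier, counted from the reactant at its lowest located minimum, by 0.9 kcal/mol, which counts as about the same. Where, finally, does the step end? The two sides of the arrow stand apart by a reaction energy of 6.0 kcal/mol in electronic energy between the minima at the two ends of the path at ωB97X-D/def2-TZVP//B3LYP-D3(BJ)/def2-SVP in the gas phase.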